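`O=C(C(F)(F)F)[C:4]1=[CH:6][CH2:8][CH2:5]1>>O=C(C(F)(F)F)[C:4]([CH:6]=[CH2:8])=[CH2:5]`

`Oc1ccc([C:4]2=[CH:6][CH2:8][CH2:5]2)cc1>>Oc1ccc([C:4]([CH:6]=[CH2:8])=[CH2:5])cc1`

Each of the two reactions drawn here, read from left to right, is an electrocyclic ring opening of a cyclobutene.

A single group on C4 separates the two structures: the trifluoroacetyl member carries a trifluoroacetyl group at that position, and the 4-hydroxyphenyl member carries a 4-hydroxyphenyl group. In the first, C4 is bonded to a carbonyl carbon that also bears a trifluoromethyl group. In the second, C4 is bonded to one carbon of a benzene ring, and the ring carbon opposite bears a hydroxyl group. The rest of each reactant is the same four-membered carbon ring, made up of C4, C6, C8 and C5, with a double bond between C4 and C6; C8 and C5 are methylene carbons, and C6 bears one hydrogen. In both reactions, one bond breaks, C8-C5, and the ring opens. C8-C6 rises to a double bond, C4-C5 rises to a double bond, and C6-C4 drops to a single bond. The varied group therefore sits on an atom whose own ring bonds change, and that atom is directly bonded to C5, one end of the breaking bond. Each product is an open-chain conjugated diene with C5 and C8 as its methylene ends and the varied group still on C4.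

One set of geometries, from B3LYP-D3(BJ)/def2-SVP, serves both kinds of energy, and the harmonic frequencies come from there too; two barriers that lie 1.0 kcal/mol or less apart count as too close to call; the barriers are told at B3LYP-D3(BJ)/def2-SVP, in the gas phase, all of them; both members' barriers are counted from the reactant at its lowest located minimum; the free energies are for 298.15 K, each molecule taken as an ideal gas at 1 atm.

In electronic energy, the trifluoroacetyl member has a barrier of 34.1 kcal/mol and the 4-hydroxyphenyl member one of 35.5 kcal/mol, a gap of 1.4 kcal/mol with the trifluoroacetyl member as the lower.

In free energy one finds a barrier of 32.8 kcal/mol for the trifluoroacetyl member and of 33.9 kcal/mol for the 4-hydroxyphenyl member: the two lie 1.1 kcal/mol apart, and the trifluoroacetyl member has the lower barrier.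

With the change of the kind of energy the trifluoroacetyl member's barrier moves by -1.3 kcal/mol and the 4-hydroxyphenyl member's by -1.6 kcal/mol; taken as the 4-hydroxyphenyl member's barrier less the trifluoroacetyl member's, the gap is +1.4 kcal/mol in electronic energy and +1.1 kcal/mol in free energy, a move of 0.3 kcal/mol.

With 177 pairs of 120 reactions of this class counted, barriers move by 1.7 kcal/mol in the median, gaps by 0.4 kcal/mol, each taken without its sign; in eight of ten pairs the gap moves by 0.7 kcal/mol at most; where the gap is called in electronic energy, in 110 pairs, the order holds in free energy in 100, turns in none and is too close to call in 10; this pair is one of those counted.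

Where a further pair of the class comes in, what the gap is in electronic energy serves as the estimate in free energy, and 0.7 kcal/mol is what eight of ten keep within; a barrier by itself moves by 1.7 kcal/mol in the median, at least twice as far as a gap (0.4 kcal/mol); the 0.7 kcal/mol comes from the spread of the gaps' moves and holds nothing of the error of the harmonic treatment.

This pair's own move of the gap, 0.3 kcal/mol, lies within the 0.7 kcal/mol of eight in ten; and the order stands: the lower barrier is the trifluoroacetyl member's in electronic energy and in free energy.

How often such an estimate holds was counted on some computed cases of the class; for further cases it may hold less often.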